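Start with what sits on the reacting carbons. In the furan `Br[c:2]1o[cH:7][cH:6][cH:3]1` the carbon C2 carries bromine and stands next to the ring oxygen, and C7 on the other side of that oxygen carries only hydrogen. In the enal `C/[CH:1]=[CH:9]/C=O` the carbon C1 bears the methyl group and C9 bears the aldehyde group. C2-C1 forms and C7-C9 forms, and the product `C[C@H:1]1[C@:2]2(Br)O[C@@H:7]([CH:6]=[CH:3]2)[C@@H:9]1C=O` has an oxygen bridge. C2-C3 and C6-C7 each drop to a single bond, C3-C6 rises to a double bond, and C1-C9 drops to a single bond. The path is exo, with the enal s-cis, and the reacting atoms form a ring of six at the transition state.

The forecaster reasoned that the aldehyde group would keep the alkene reactive. It thought that the methyl group on C1 and the joining of the two substituted carbons should make the climb costlier than for plainer partners. The forecaster expected only a moderate release of energy, and it argued that the furan would give up its ring delocalisation.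

A convention comes before any figure: energies are given in electronic energy at ωB97M-V/def2-TZVP//B3LYP-D3(BJ)/def2-SVP in the gas phase, unless something else is named, and a barrier is counted from the separated molecules. For the saddle point the calculation finds a 20.9 kcal/mol barrier in electronic energy above the separated molecules at ωB97M-V/def2-TZVP//B3LYP-D3(BJ)/def2-SVP in the gas phase. On the height of the climb, the blind forecast of 24.0 kcal/mol for the barrier in electronic energy above the separated molecules at ωB97M-V/def2-TZVP//B3LYP-D3(BJ)/def2-SVP in the gas phase lies 3.1 kcal/mol over the calculated value. The blind forecast of -12.0 kcal/mol for the reaction energy in electronic energy between the separate, relaxed molecules of the two sides at ωB97M-V/def2-TZVP//B3LYP-D3(BJ)/def2-SVP in the gas phase lies 2.0 kcal/mol over the calculated value and counts as a hit.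

Now the kind of energy. Zero-point energy is the vibrational energy that a molecule keeps even in its lowest state. With it included, going from electronic energy to electronic energy with zero-point energy at B3LYP-D3(BJ)/def2-SVP in the gas phase raises the barrier, counted from the separated molecules, by 1.4 kcal/mol. For the enthalpy, going from electronic energy to enthalpy at B3LYP-D3(BJ)/def2-SVP in the gas phase moves the barrier, counted from the separated molecules, by 0.6 kcal/mol, which counts as about the same. The free energy is another matter: going from electronic energy to free energy (harmonic, 1 atm) at B3LYP-D3(BJ)/def2-SVP in the gas phase raises the barrier, counted from the separated molecules, by 15.0 kcal/mol. With the low modes treated after Grimme the same saddle point stands as a 36.2 kcal/mol barrier in free energy (low modes after Grimme, 1 atm) above the separated molecules at ωB97M-V/def2-TZVP//B3LYP-D3(BJ)/def2-SVP in the gas phase. Changing the standard state leaves a 34.3 kcal/mol barrier in free energy (low modes after Grimme, 1 M) above the separated molecules at ωB97M-V/def2-TZVP//B3LYP-D3(BJ)/def2-SVP in the gas phase.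

The other choice is where the count starts. The two partners can first form a complex, and from there the climb is a 23.9 kcal/mol barrier in electronic energy above the complex of the two partners at ωB97M-V/def2-TZVP//B3LYP-D3(BJ)/def2-SVP in the gas phase.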